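I start from the drawing: `[CH3:5][OH:4].COC[C:1](C1CCC1)=[O:7]>>[CH2:5]=[O:4].COC[C@@H:1](C1CCC1)[OH:7]`. C1 carries O7, a cyclobutyl ring and a methoxymethyl group. C5 carries O4, H5 and two further hydrogens. O4 carries H4. As drawn, from left to right, this step is an uncatalysed transfer of two hydrogens from an alcohol to a carbonyl group. I read off the changes. H5 must leave C5 and go to C1. H4 must leave O4 and go to O7. Two bonds form and two break. H5-C1 forms and H4-O7 forms. H5-C5 breaks and O4-H4 breaks. C5-O4 rises to a double bond. C1-O7 drops to a single bond.

I have two questions now: how high is the climb, and where does it end? First, what would one expect from the structures? The forecaster reasoned that nothing beyond the two molecules would assist the transfer. It thought a hydride shift between carbons paired with a proton shift between oxygens would be intrinsically costly. The forecaster argued that the single oxygen on C5 would only weakly support the negative charge on H5. It expected the cyclobutyl ring and the methoxymethyl group to give no help in accepting the hydride.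

For the end of the step, the forecaster reasoned that taking methanol to formaldehyde would be strongly uphill. It expected the reduction of the ketone to be downhill by less. It judged that the two groups on C1 would change this balance very little. The forecaster concluded that the net result would be endothermic.

Now I need numbers. The level is ωB97M-V/def2-TZVP//B3LYP-D3(BJ)/def2-SVP in the gas phase and the energies are given in electronic energy, unless something else is named; a barrier is counted from the separated molecules. The calculation finds a 29.9 kcal/mol barrier in electronic energy above the separated molecules at ωB97M-V/def2-TZVP//B3LYP-D3(BJ)/def2-SVP in the gas phase. On the height of the climb: the blind forecast of 47.0 kcal/mol for the barrier in electronic energy above the separated molecules at ωB97M-V/def2-TZVP//B3LYP-D3(BJ)/def2-SVP in the gas phase lies 17.1 kcal/mol over the calculated value.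

That count starts from the separated molecules. The two partners also form a complex, and that is a second zero. The same saddle point then shows a 36.1 kcal/mol barrier in electronic energy above the complex of the two partners at ωB97M-V/def2-TZVP//B3LYP-D3(BJ)/def2-SVP in the gas phase. How far apart do the two zeros lie at the geometry's own level? Counted from the complex of the two partners the barrier in electronic energy at B3LYP-D3(BJ)/def2-SVP in the gas phase is 10.4 kcal/mol higher than counted from the separated molecules. Keep basis-set superposition in mind: with a double-zeta basis, partners that sit close use each other's basis functions, so the complex and the saddle point both come out a few kcal/mol too low relative to the separated molecules.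

I turn to the level of theory. Keeping the structures of the saddle point and of the minima on both sides as B3LYP-D3(BJ)/def2-SVP gave them, the barrier in electronic energy above the separated molecules in the gas phase is 20.6 kcal/mol at B3LYP-D3(BJ)/def2-SVP, 29.2 kcal/mol at ωB97X-D/6-311+G(d,p), 24.2 kcal/mol at ωB97X-D/def2-SVP and 29.9 kcal/mol at ωB97M-V/def2-TZVP. I take the two shifts one at a time. First, going from B3LYP-D3(BJ)/def2-SVP to ωB97X-D/def2-SVP//B3LYP-D3(BJ)/def2-SVP, in electronic energy in the gas phase, raises the barrier, counted from the separated molecules, by 3.6 kcal/mol. Next, going from B3LYP-D3(BJ)/def2-SVP to ωB97X-D/6-311+G(d,p)//B3LYP-D3(BJ)/def2-SVP, in electronic energy in the gas phase, raises the barrier, counted from the separated molecules, by 8.6 kcal/mol.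

I finish with where the step leads. The step has a reaction energy in electronic energy between the minima at the two ends of the path at ωB97M-V/def2-TZVP//B3LYP-D3(BJ)/def2-SVP in the gas phase that comes to 7.8 kcal/mol. The geometry's own level gives a reaction energy in electronic energy between the minima at the two ends of the path at B3LYP-D3(BJ)/def2-SVP in the gas phase that comes to 8.6 kcal/mol. The molecules apart show a reaction energy in electronic energy between the separate, relaxed molecules of the two sides at ωB97M-V/def2-TZVP//B3LYP-D3(BJ)/def2-SVP in the gas phase that comes to 6.2 kcal/mol. The blind forecast of 8.0 kcal/mol for the reaction energy in electronic energy between the separate, relaxed molecules of the two sides at ωB97M-V/def2-TZVP//B3LYP-D3(BJ)/def2-SVP in the gas phase lies 1.8 kcal/mol over the calculated value and counts as a hit.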